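`[Cl:7][C:1][Cl:8].CC[C:3]#[C:5]c1ccccc1OC`

The bonds to read off, by way of the atom labels C1, C3 and C5, stand in this drawing: `[Cl:7][C:1][Cl:8].CC[C:3]#[C:5]c1ccccc1OC>>CC[C:3]1=[C:5](c2ccccc2OC)[C@:1]1([Cl:7])[Cl:8]`. The step drawn here, read from left to right, is an addition of a singlet carbene to an alkyne (a cyclopropene forms). The left side holds two molecules. One is dichlorocarbene, a single carbon C1 that carries two chlorine atoms, Cl7 and Cl8, and has two bonds as drawn. The other is an alkyne with its triple bond between C3 and C5 and a different group on each end: C3 carries an ethyl group, and C5 carries a benzene ring. That ring has a methoxy group on the ring carbon next to the one bonded to C5. The right side holds one molecule, and every atom of both starting molecules is in it. That product has a three-membered ring of carbon atoms. Two bonds form, C1-C3 and C1-C5, and both start from the carbene carbon. No bond is drawn as breaking outright: C3-C5 is drawn as a triple bond on the left and as a double bond on the right, where it is one side of the new ring. Four bonds are drawn at C1 on the right: the two new ones and the two to chlorine. The ethyl group and the methoxy-bearing benzene ring stand at the two ends of the ring double bond, and the two chlorines share the remaining ring corner. The level is B3LYP-D3(BJ)/def2-SVP in the gas phase, for geometries and harmonic frequencies too; in this class two molecules become one; both reaction energies are taken between the separate, relaxed molecules of the two sides, the reactant side's energy being taken off the product side's; free energies are for ideal gases at 298.15 K, each species at 1 atm. This step's reaction energy: -78.0 kcal/mol in electronic energy, -61.5 kcal/mol in free energy; the correction is +16.5 kcal/mol. +13.5 kcal/mol is the entropy term by itself: two freely moving molecules have become one, which trades translation and rotation for vibration; beside the entropy term stands +3.0 kcal/mol of zero-point energy and thermal enthalpy. Across all classes, over 22,021 computed steps in which two molecules become one (none larger than 28 non-hydrogen atoms), the corrections have their median at +18.1 kcal/mol; +16.1 kcal/mol to +19.7 kcal/mol holds four in five; a step of an unknown class can go by this: add 18.1 kcal/mol to its electronic reaction energy, give or take 2.0 kcal/mol. That count is mostly of cycloadditions, though, and a whole class of any kind can lie outside its margin, often at about 15 kcal/mol. In this class by itself 239 steps are counted: a median correction of +16.0 kcal/mol, with four in five from +15.2 kcal/mol to +16.9 kcal/mol; this step lies inside that range. The reaction energy in free energy of a further step of this class is estimated by its electronic reaction energy plus 16.0 kcal/mol, the margin being 0.9 kcal/mol (how far that range reaches from its median); neither margin says how accurate a reaction energy is at this level: each measures the spread of the correction. For this step the count of molecules alone leads to -59.9 kcal/mol, the calculation to -61.5 kcal/mol: a gap of 1.6 kcal/mol, inside the count's margin of 2.0 kcal/mol. With the class's median instead, -78.0 kcal/mol plus 16.0 kcal/mol makes -62.0 kcal/mol, 0.5 kcal/mol away from the computed -61.5 kcal/mol, inside the class's margin of 0.9 kcal/mol; on this step the class's rule is the closer of the two.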